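The ring to watch is the one the six reacting atoms form at the transition state of `C/[CH:5]=[CH:8]\[CH:1]=[CH2:2].Fc1cccc([CH:4]=[O:6])c1>>C[C@H:5]1[CH:8]=[CH:1][CH2:2][C@H:4](c2cccc(F)c2)[O:6]1`: C2, C1, C8, C5, O6 and C4. As drawn, from left to right, this step is a hetero-Diels-Alder reaction of a diene with a heterodienophile. Reading the drawing: the diene runs C2, C1, C8, C5 with its methyl group on C5, and the aldehyde carbon C4 carries the fluorinated benzene ring and a double bond to O6. Two bonds form, C2-C4 and C5-O6, and that closes a six-membered ring with one oxygen in it. C1-C8 rises to a double bond. C2-C1, C8-C5 and C4-O6 each drop to a single bond. The transition state is endo.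

Note to self on where the numbers stand: the saddle point and the minima on both sides were optimised at B3LYP-D3(BJ)/def2-SVP in the gas phase, and every other level here is a single point on those geometries. How high is the barrier at the geometry's own level? How far does the number differ at each of the others? And what does the reaction energy come to at each of them?

For the energies, unless the sentence names something else, read every energy as electronic energy at B3LYP-D3(BJ)/def2-SVP in the gas phase and every barrier as measured from the separated molecules. Shifts first, one level at a time, beginning with the two whose names differ from the geometry's own in one part only. Going from B3LYP-D3(BJ)/def2-SVP to B3LYP/def2-SVP//B3LYP-D3(BJ)/def2-SVP, in electronic energy in the gas phase, raises the barrier, counted from the separated molecules, by 10.1 kcal/mol. Now a change of basis set alone: going from B3LYP-D3(BJ)/def2-SVP to B3LYP-D3(BJ)/def2-TZVP//B3LYP-D3(BJ)/def2-SVP, in electronic energy in the gas phase, raises the barrier, counted from the separated molecules, by 3.8 kcal/mol. Three further levels remain, so I take them in turn. Going from B3LYP-D3(BJ)/def2-SVP to M06-2X/def2-TZVP//B3LYP-D3(BJ)/def2-SVP, in electronic energy in the gas phase, raises the barrier, counted from the separated molecules, by 5.3 kcal/mol. Going from B3LYP-D3(BJ)/def2-SVP to PBE0-D3(BJ)/def2-TZVP//B3LYP-D3(BJ)/def2-SVP, in electronic energy in the gas phase, raises the barrier, counted from the separated molecules, by 1.1 kcal/mol. Going from B3LYP-D3(BJ)/def2-SVP to ωB97X-D/def2-SVP//B3LYP-D3(BJ)/def2-SVP, in electronic energy in the gas phase, raises the barrier, counted from the separated molecules, by 3.5 kcal/mol.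

Now the barriers themselves, in the same order of levels. On the geometries optimised at B3LYP-D3(BJ)/def2-SVP, the saddle point's and those of the minima on both sides, the barrier in electronic energy above the separated molecules in the gas phase comes to 22.4 kcal/mol at B3LYP-D3(BJ)/def2-SVP, 32.5 kcal/mol at B3LYP/def2-SVP, 26.2 kcal/mol at B3LYP-D3(BJ)/def2-TZVP, 27.7 kcal/mol at M06-2X/def2-TZVP, 23.5 kcal/mol at PBE0-D3(BJ)/def2-TZVP and 25.9 kcal/mol at ωB97X-D/def2-SVP.

Now the reaction energies, same order again. The calculation has a -23.5 kcal/mol reaction energy at B3LYP-D3(BJ)/def2-SVP in the gas phase, in electronic energy, between the separate, relaxed molecules of the two sides to begin with. Next comes a -16.4 kcal/mol reaction energy at B3LYP/def2-SVP//B3LYP-D3(BJ)/def2-SVP in the gas phase, in electronic energy, between the separate, relaxed molecules of the two sides, then a -17.1 kcal/mol reaction energy at B3LYP-D3(BJ)/def2-TZVP//B3LYP-D3(BJ)/def2-SVP in the gas phase, in electronic energy, between the separate, relaxed molecules of the two sides. After that come a -26.0 kcal/mol reaction energy at M06-2X/def2-TZVP//B3LYP-D3(BJ)/def2-SVP in the gas phase, in electronic energy, between the separate, relaxed molecules of the two sides and a -27.3 kcal/mol reaction energy at PBE0-D3(BJ)/def2-TZVP//B3LYP-D3(BJ)/def2-SVP in the gas phase, in electronic energy, between the separate, relaxed molecules of the two sides. The remaining level gives a -29.9 kcal/mol reaction energy at ωB97X-D/def2-SVP//B3LYP-D3(BJ)/def2-SVP in the gas phase, in electronic energy, between the separate, relaxed molecules of the two sides.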